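Notes to self on the methyl shift in `[H]/[N:3]=[C:7](\CCN)[O:2][CH3:9]`, which gives `NCC[C:7]([NH:3][CH3:9])=[O:2]`.

On seeing the structures, the forecaster thought of a methyl group walking from oxygen to nitrogen across the central carbon C7. The forecaster judged the aminoethyl chain on C7 to be a spectator that should leave the saddle point alone. The forecaster pictured C9 partly bonded to O2 and N3 at once inside a small ring. It reasoned that a methyl carbon would want its two partners on opposite sides, and that the ring should force an acute angle at C9. The forecaster concluded that poor overlap in that arrangement should make the shift very costly, and it expected this cost to outweigh whatever the product's stability could give back. For the geometry, the forecaster assumed a methyl group roughly equidistant from both heteroatoms, so both partial bonds should be long. It expected the carbon-oxygen contact to be the shorter of the two, and it reasoned that oxygen's smaller size and the release of energy should see to that. The forecaster judged the transition state to be central.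

What the drawings alone say, for my own bookkeeping. C9-O2 breaks and C9-N3 forms. C7-O2 rises to a double bond. N3-C7 drops to a single bond. The reacting atoms C9, O2, C7 and N3 form a ring of four atoms at the transition state, and C7 keeps all its neighbours.

Now the calculation, geometry to begin with. The methyl group starts with C9-O2 measuring 1.42 Å at the reactant end of the path. At the saddle point the optimised structure has C9-O2 measuring 2.06 Å at the transition state. The forecast of 1.95 Å for C9-O2 came out 0.11 Å too short, which counts as a hit. The other contact of the methyl carbon comes out as C9-N3 measuring 2.15 Å. On this nitrogen side, the forecast of 2.08 Å for C9-N3 came out 0.07 Å too short, which counts as a hit. For reference, the finished amide has C9-N3 measuring 1.45 Å at the product end of the path. The saddle point carries a single imaginary frequency of 674i cm-1, and in that mode C9-O2 makes up 54% of the stretching of the two forming and breaking bonds in the imaginary mode.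

Next question: how far along is the bonding? A convention to fix here: bond orders are Wiberg bond orders in the IAO basis and charges are IAO charges, at B3LYP-D3(BJ)/def2-SVP. The methyl carbon shows a bond order of 0.44 for C9-N3 at the transition state and a bond order of 0.42 for C9-O2. The backbone of the ring has a bond order of 1.36 for C7-O2 and a bond order of 1.59 for N3-C7. As progress, C9-N3 has covered 43% of the way to its product bond order, and C9-O2 has covered 56% of the way to its product bond order. On average the two forming and breaking bonds stand at 50% of their change in bond order. Where the saddle point sits on the path: the blind forecast that the transition state would be central holds: this is a central transition state. Also worth noting that the path has a single stage, with a synchronicity of 0.86 at the transition state.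

Charges, each beside its starting value. O2 goes from a charge of -0.34 e on O2 at the reactant end of the path to a charge of -0.47 e on O2 at the transition state. For N3 I note a charge of -0.52 e on N3 at the reactant end of the path and then a charge of -0.49 e on N3 at the transition state.

Finally the energies. Convention for these notes: unless something else is named, an energy here is an electronic energy at ωB97M-V/def2-TZVP on geometries from B3LYP-D3(BJ)/def2-SVP in the gas phase, and a barrier is counted from the minimum at the reactant end of the path. Across the whole step the computed result is a -19.0 kcal/mol reaction energy in electronic energy between the minima at the two ends of the path at ωB97M-V/def2-TZVP//B3LYP-D3(BJ)/def2-SVP in the gas phase. The climb to the four-atom ring is a barrier in electronic energy above the minimum at the reactant end of the path at ωB97M-V/def2-TZVP//B3LYP-D3(BJ)/def2-SVP in the gas phase that comes to 58.4 kcal/mol. As for the height, the blind forecast of 58.0 kcal/mol for the barrier in electronic energy above the minimum at the reactant end of the path at ωB97M-V/def2-TZVP//B3LYP-D3(BJ)/def2-SVP in the gas phase came out 0.4 kcal/mol too low, which counts as a hit.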